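`C[C@H]1[C@H](C=O)[C@@H:4]2[CH:9]=[N:6][C@@:7]1(C)[N:5]=[N:1]2>>C[C@H]1[C@H](C=O)[CH:4]=[CH:9][N:6]=[C:7]1C.[N:1]#[N:5]`

`CC(C)[C@H]1[C@H](C)[C@@:7]2(C)[N:6]=[CH:9][C@@H:4]1[N:1]=[N:5]2>>CC(C)[C@H]1[C@H](C)[C:7](C)=[N:6][CH:9]=[CH:4]1.[N:1]#[N:5]`

Taken from left to right as drawn, each of the two reactions is a retro-Diels-Alder loss of dinitrogen from the bridged adduct of an azine and an alkene or allene.

The formyl member and the isopropyl member share one reacting core. The left-hand side of each is a single bicyclic molecule with the bridgehead carbons C4 and C7. Three bridges of two atoms each link these bridgeheads: C9 and N6, N1 and N5, and two saturated ring carbons. The right-hand side of each holds two molecules, dinitrogen and a monocyclic product. That product has a ring of six atoms, one of them nitrogen. The bonds C7-N5 and N1-C4 are gone on the right-hand side. N5-N1 is a triple bond there, double on the left-hand side. C4-C9 and C7-N6 are double bonds there, single on the left-hand side, and C9-N6 is a single bond there, double on the left-hand side. The one group that is changed stands on the saturated ring carbon bonded to C4: a formyl group in the formyl member, an isopropyl group in the isopropyl member. That carbon is bonded to C4 on both sides. The group therefore sits next to an atom whose bonds change, on the left-hand side next to a bridgehead and on the right-hand side next to an end of the C4-C9 double bond.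

Only the level changes; the reaction energies stay electronic and in the gas phase; the structures of reactants and products were optimised once, at B3LYP-D3(BJ)/def2-SVP, and both levels use them; either member's reaction energy is a difference between the separate, relaxed molecules of the two sides: right-hand side less left-hand side; reaction energies are ranked with their signs, the more negative being the lower, and not ranked at 1.0 kcal/mol or less apart.

For the reaction energy at M06-2X/def2-TZVP the calculation returns -38.1 kcal/mol for the formyl member and -36.7 kcal/mol for the isopropyl member; the formyl member's reaction energy is the lower of the two, by 1.4 kcal/mol.

The reaction energies at ωB97M-V/def2-TZVP are -35.9 kcal/mol (the formyl member) and -34.4 kcal/mol (the isopropyl member), so that the formyl member lies 1.5 kcal/mol lower.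

Subtracting the formyl member's reaction energy from the isopropyl member's gives the energy of a formal exchange: the isopropyl member's reaction forwards, the formyl member's backwards.

Putting ωB97M-V/def2-TZVP in place of M06-2X/def2-TZVP shifts the formyl member's reaction energy by +2.2 kcal/mol and the isopropyl member's by +2.3 kcal/mol; that takes the difference from +1.4 kcal/mol to +1.5 kcal/mol: a change of 0.1 kcal/mol.

From 385 reactions of this class 416 pairs were formed and counted: this change of level shifts a reaction energy by 2.0 kcal/mol and the difference within a pair by 0.2 kcal/mol, median sizes; in eight pairs out of ten the difference changes by at most 0.3 kcal/mol; of 201 pairs with a lower member at M06-2X/def2-TZVP, that member is still the lower at ωB97M-V/def2-TZVP in 183, the other one in none, and the call is too close in 18; the pairs counted for the class include this pair.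

If a further pair from the class is to be judged, carry the difference at M06-2X/def2-TZVP over unchanged; eight times out of ten the difference at ωB97M-V/def2-TZVP lies within 0.3 kcal/mol of that; in 183 of the 201 ranked pairs the lower member stays the same; for a single reaction energy the median shift is 2.0 kcal/mol: at least twice a difference's 0.2 kcal/mol; the 0.3 kcal/mol reflects how the differences scatter, not how accurate either level is.

Carried over unchanged, this pair's difference would be off by 0.1 kcal/mol, within the 0.3 kcal/mol allowed; the formyl member stays the lower member, at M06-2X/def2-TZVP and at ωB97M-V/def2-TZVP.

How often such an estimate holds was counted on some computed cases of the class; for further cases it may hold less often.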